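Where on its path does the saddle point of `O=[C:3]=[CH:4]Cl.CC(C)(C)[CH:2]=[O:5]>>CC(C)(C)[C@H:2]1[C@H:4](Cl)[C:3](=O)[O:5]1` lie, and does this step go with the others of its class?

Two bonds have to be made: C4-C2, a new bond between two carbons, and C3-O5, a new bond between carbon and oxygen. Two further bonds change their order and stay in place: C4-C3 drops to a single bond, and C2-O5 drops to a single bond. Nothing in the drawing breaks outright.

As drawn, from left to right, this step is a [2+2] cycloaddition of a ketene with a carbonyl compound to a beta-lactone.

Take the two molecules in turn. The ketene `O=[C:3]=[CH:4]Cl` has a chain of three atoms joined by two double bonds: an oxygen, then C3, then C4. C3 carries nothing beyond its two neighbours in that chain. C4 carries a chlorine atom and a hydrogen atom, so the chlorine stands directly on a reacting carbon.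

The aldehyde `CC(C)(C)[CH:2]=[O:5]` has its double bond between C2 and O5. C2 carries a hydrogen atom and a tert-butyl group, and the central carbon of that group is bonded directly to C2. O5 carries no substituent.

Now read the new connections. C4 of the ketene joins C2 of the aldehyde, and C3 of the ketene joins O5 of the aldehyde. Each molecule brings two neighbouring atoms, so a ring closes.

The product `CC(C)(C)[C@@H:2]1[O:5][C:3](=O)[C@H:4]1Cl` is drawn with a four-membered ring of three carbons and one oxygen. Going round it, C2 is bonded to C4, C4 to C3, C3 to O5, and O5 back to C2.

The outer oxygen stays on C3 as a carbonyl group, so C3 has gone from two double bonds to one double bond and two single bonds. O5 now has two single bonds, one to C2 and one to C3.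

The substituents stay on the atoms that brought them: chlorine and hydrogen on C4, the tert-butyl group and hydrogen on C2. These two substituted carbons are neighbours in the ring, and the product is drawn with a defined configuration at each of them.

A bond's progress is the share made of its change in Wiberg bond order from end to end of the path; the energies, electronic, in the gas phase, at B3LYP-D3(BJ)/def2-SVP, count from the complex of the two partners. 19.5 kcal/mol up to the saddle point, -30.1 kcal/mol from end to end of the path. The saddle point has C4-C2 at 2.42 Å (bond order 0.26) and C3-O5 at 1.69 Å (bond order 0.52). The 342 steps of its class, computed alike, have a median of 34% for how far the two forming bonds have come at the saddle point, and eight of ten lie between 29% and 41%; here it is 37% on the mean: this step lies inside that span. Up to a reaction energy of -30.7 kcal/mol, their median, these steps make up the more downhill half, with saddle points at a median of 32%; the other half at 36%: 4 points apart, the more downhill half the less far along, but step by step the tie is weak (a correlation of +0.33 between reaction energy and progress; under +0.50): in this class the two halves do not part clearly; this step is of the less downhill half. Beside two other classes computed alike, from the most downhill on, each with its median reaction energy and the median of how far the bonds have come at its saddle points: a 1,3-dipolar cycloaddition of a nitrile ylide to an alkyne, 46 steps: -91.5 kcal/mol, 16%; this step's class, 342 steps: -30.7 kcal/mol, 34%; a four-electron ring opening of a 1-azetine, 284 steps: -6.2 kcal/mol, 46%. Within 7 points of the median of this step's class: there lie eight of ten or more of its steps, and so much a next step of the class has to allow for.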